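Which bonds change when this propargyl sulfinate turns into the allenyl sulfone, and how high is the barrier of the step?

Start with the drawing and with what sits on the reacting atoms: `COC(=O)c1ccc([S@:7](=O)[O:6][CH2:5][C:8]#[C:1]C)cc1>>COC(=O)c1ccc([S:7](=O)([C:1](C)=[C:8]=[CH2:5])=[O:6])cc1`. As drawn, from left to right, this step is a [2,3] rearrangement of a propargyl sulfinate to an allenyl sulfone.

On the sulfur side of the reactant, S7 carries three groups: a benzene ring, a terminal oxygen drawn with a double bond, and O6, drawn with a single bond. The benzene ring has a methyl ester para to S7, and S7 is drawn with a defined configuration. On the carbon side, O6 is joined to the methylene carbon C5, and C5 is joined to the alkyne carbon C8. C8 is linked by a triple bond to C1, which bears a methyl group.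

Now the changes between these atoms. The C5-O6 bond breaks. A new bond, C1-S7, forms between the methyl-bearing alkyne carbon and sulfur. O6-S7 rises to a double bond. The triple bond C1-C8 drops to a double bond, and C8-C5 rises to a double bond. In the product, S7 holds two double-bonded oxygens, the benzene ring and C1, and it is drawn with no configuration. C5 is the terminal methylene of the allene, C8 is its middle carbon, and C1 carries the methyl group and the sulfonyl group. At the saddle point, the reacting atoms C1, C8, C5, O6 and S7 form a ring of five atoms.

Every structure stays as optimised in the gas phase; a solvent model changes the energy alone; each barrier stands above the reactant at its lowest located minimum; the level is B3LYP-D3(BJ)/def2-SVP throughout, and the kind of energy is electronic. This step's barrier is 33.6 kcal/mol in the gas phase and 33.1 kcal/mol in a conductor-like polarizable continuum model of toluene: a change of -0.5 kcal/mol. Taking the 85 counted steps of the class together, this change of medium moves the barrier by -1.0 kcal/mol in the median; -1.6 kcal/mol to -0.7 kcal/mol covers eight of ten steps; this step does not belong to those counted and lies above that span. If a further step of this class is in question, its barrier in the gas phase less 1.0 kcal/mol stands for the one in the conductor-like model of toluene, the margin being 0.6 kcal/mol (so far does the span reach from its median); the margin tells how well the one medium's barrier can stand in for the other's, nothing on the continuum model's accuracy; more than half of the median shift is margin here (0.6 kcal/mol of 1.0 kcal/mol): the direction carries to a further step, the size much less so. On the present step 33.6 kcal/mol less 1.0 kcal/mol comes out at 32.6 kcal/mol, beside 33.1 kcal/mol computed in the conductor-like model of toluene; the gap, 0.5 kcal/mol, lies inside the margin; the barrier in the gas phase, left as it is, lies just as far from the value computed in the conductor-like model of toluene, 0.5 kcal/mol; the margin goes by the span's longer side, so a step past the end that lies nearer the median may still be inside it.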